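In `C[C:2]#[N+:1][CH-:3]/[CH:9]=[C:6](/C(F)(F)F)[CH3:5]>>C/[CH:2]=[N:1]/[CH:3]=[CH:9]\[C:6](C(F)(F)F)=[CH2:5]` the bond to be made is H5-C2 and the bond to be broken is H5-C5. As drawn, from left to right, this step is a [1,6] shift of hydrogen from a methyl group, cis to the dipole on the far carbon of the vinyl group, to the nitrile carbon of a C-vinyl nitrile ylide, giving a 2-azatriene. The reactant `C[C:2]#[N+:1][CH-:3]/[CH:9]=[C:6](\[CH3:5])C(F)(F)F` carries its formal charges on neighbouring atoms: N1 is positive, and C3, which bears one hydrogen, is negative. N1 is joined to C2 by a triple bond, and C2 bears a methyl group and no hydrogen. C3 is joined by single bonds to N1 and to C9. C9 bears one hydrogen and stands in a double bond to C6. C6 carries a trifluoromethyl group and the methyl carbon C5, whose three hydrogens include H5. In the product `[CH2:5]=[C:6](/[CH:9]=[CH:3]\[N:1]=[CH:2]\C)C(F)(F)F`, C2 bears the former H5 beside its methyl group and stands in a double bond to N1, and the formal charges are gone. C9-C3 rises to a double bond, C6-C9 drops to a single bond, and C5-C6 rises to a double bond, which makes C5 a methylene end on C6. Counted from the reactant at its lowest located minimum: electronic energies, gas phase, geometries from B3LYP-D3(BJ)/def2-SVP throughout. 16.4 kcal/mol at B3LYP/def2-SVP, 13.9 kcal/mol at B3LYP-D3(BJ)/def2-SVP: this step's barrier moves by -2.5 kcal/mol between the two. The median move among 166 steps of its class computed alike is -1.9 kcal/mol; eight of ten of those steps lie between -3.2 kcal/mol and -0.7 kcal/mol: this step lies inside that span. Take the barrier at B3LYP/def2-SVP of a next step computed alike and add the median of its class; the barrier at B3LYP-D3(BJ)/def2-SVP should lie within 1.3 kcal/mol of that: in eight of ten cases or more a counted step stayed within the allowance. With nothing added this step's barriers at B3LYP/def2-SVP and at B3LYP-D3(BJ)/def2-SVP lie 2.5 kcal/mol apart; with the median added the sum reads 14.5 kcal/mol and misses by 0.6 kcal/mol: within the allowance. The 166 steps counted include this step.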